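In `c1ccc([C:3]#[N+:8][CH2-:4])cc1.C[C:7]#[C:1]CC#N>>C[C:7]1=[C:1](CC#N)[CH2:4][N:8]=[C:3]1c1ccccc1`, the bonds to be made are C3-C7 and C4-C1, and none is drawn as breaking. C3 carries the phenyl ring, and C4 is the methylene end of the same molecule. In the other molecule, C7 bears the methyl group, and C1 bears the methylene that carries the cyano group. C7-C1 is drawn as a triple bond on the left and as a double bond on the right, and so is C3-N8.

What does the step build? C3 is joined to C7, C1 to C4, and N8 stands between C4 and C3, so a five-membered ring closes in `CC1=C(CC#N)CN=C1c1ccccc1`. The step drawn here, read from left to right, is a 1,3-dipolar cycloaddition of a nitrile ylide to an alkyne.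

Where do the geometries come from? The saddle point and the minima on both sides were optimised at B3LYP-D3(BJ)/def2-SVP, and every other level here is a single point on those geometries. That leaves two open questions. How high is the barrier on those geometries, and how far does the number differ from level to level?

The level is B3LYP-D3(BJ)/def2-SVP in the gas phase, the energies are given in electronic energy and a barrier is counted from the separated molecules, unless something else is named. For the saddle point, the calculation arrives at a 6.3 kcal/mol barrier in electronic energy above the separated molecules at B3LYP-D3(BJ)/def2-SVP in the gas phase. The step as a whole comes to a reaction energy of -90.8 kcal/mol in electronic energy between the separate, relaxed molecules of the two sides at B3LYP-D3(BJ)/def2-SVP in the gas phase.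

What does the first single-point level give? The saddle point now stands at a 9.3 kcal/mol barrier in electronic energy above the separated molecules at ωB97M-V/def2-TZVP//B3LYP-D3(BJ)/def2-SVP in the gas phase. For the step as a whole, the figure is a reaction energy of -94.6 kcal/mol in electronic energy between the separate, relaxed molecules of the two sides at ωB97M-V/def2-TZVP//B3LYP-D3(BJ)/def2-SVP in the gas phase. Going from B3LYP-D3(BJ)/def2-SVP to ωB97M-V/def2-TZVP//B3LYP-D3(BJ)/def2-SVP, in electronic energy in the gas phase, raises the barrier, counted from the separated molecules, by 3.0 kcal/mol.

And the second single-point level? Here the saddle point comes out with a 9.5 kcal/mol barrier in electronic energy above the separated molecules at ωB97X-D/6-311+G(d,p)//B3LYP-D3(BJ)/def2-SVP in the gas phase. The step as a whole stands at a reaction energy of -95.4 kcal/mol in electronic energy between the separate, relaxed molecules of the two sides at ωB97X-D/6-311+G(d,p)//B3LYP-D3(BJ)/def2-SVP in the gas phase. Going from B3LYP-D3(BJ)/def2-SVP to ωB97X-D/6-311+G(d,p)//B3LYP-D3(BJ)/def2-SVP, in electronic energy in the gas phase, raises the barrier, counted from the separated molecules, by 3.2 kcal/mol.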